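A forecaster approaching this case has the structures, the bonds that change, the level and the medium, and it has no number from the calculation. The reaction as drawn is `CCC[NH2+:8][BH3-:6].c1coc(C[CH:5]=[O:4])n1>>CCC[NH:8][BH2:6].c1coc(C[CH2:5][OH:4])n1`. The step drawn here, read from left to right, is a transfer of two hydrogens from an amine borane to a carbonyl group. Here partner A is `[BH3-:6][NH2+:8]CCC`, which bears H6, B6, N8 and H8, and partner B is `[O:4]=[CH:5]Cc1ncco1`, which bears O4 and C5. In partner A a propyl group sits on N8, and N8 is joined to B6. In partner B a methylene group links the aldehyde carbon C5 to a five-membered ring that holds one oxygen and one nitrogen. The drawing fixes what has to change: H6 leaves B6 for C5, and H8 leaves N8 for O4. The bonds H6-C5 and H8-O4 form, and the bonds B6-H6 and H8-N8 break.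

The forecaster reasoned that the propyl group would make H6 more hydridic and H8 less acidic, and that the two effects would roughly cancel. It judged that the oxazole ring would exert only a mild inductive pull on C5. The forecaster concluded that the barrier would be the usual one for such uncatalysed steps. For the transition state, the motion of H6 as a hydride was expected to be the main event. The forecaster reasoned that the soft B6-H6 bond would stretch appreciably, while the stiffer H8-N8 bond should stretch only modestly. It pictured a hydride well on its way and a proton still largely attached to N8. The forecaster concluded that a moderately exothermic step should have a central transition state.

The energies come next. The setting, unless another is named: electronic energy, PBE0-D3(BJ)/def2-TZVP//B3LYP-D3(BJ)/def2-SVP, the gas phase, with a barrier measured from the separated molecules. For the saddle point of this step the calculation gives a 9.0 kcal/mol barrier at PBE0-D3(BJ)/def2-TZVP//B3LYP-D3(BJ)/def2-SVP in the gas phase, in electronic energy, above the complex of the two partners. Beside it stands a -4.5 kcal/mol barrier at PBE0-D3(BJ)/def2-TZVP//B3LYP-D3(BJ)/def2-SVP in the gas phase, in electronic energy, above the separated molecules. The blind forecast of 24.0 kcal/mol for the barrier in electronic energy above the separated molecules at PBE0-D3(BJ)/def2-TZVP//B3LYP-D3(BJ)/def2-SVP in the gas phase proved 28.5 kcal/mol too high. The separated molecules first bind to a complex that lies 13.5 kcal/mol below them; the saddle point lies above that complex and below the separated molecules: hence the minus sign. The step as a whole comes with a reaction energy of -26.6 kcal/mol at PBE0-D3(BJ)/def2-TZVP//B3LYP-D3(BJ)/def2-SVP in the gas phase, in electronic energy, between the separate, relaxed molecules of the two sides. Reaching the saddle point has its price in distortion: the electronic distortion energy of partner A at B3LYP-D3(BJ)/def2-SVP in the gas phase, 24.0 kcal/mol, is larger than that of partner B, 20.1 kcal/mol. Against this stands an electronic interaction energy of -50.9 kcal/mol between the two distorted partners at the transition state at B3LYP-D3(BJ)/def2-SVP in the gas phase.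

The geometry of the saddle point comes next, a structure with a single imaginary frequency of 507i cm-1. On the boron side the path opens with a B6-H6 distance of 1.23 Å at the reactant end of the path and arrives at a B6-H6 distance of 1.42 Å at the transition state. The forecast of 1.38 Å for B6-H6 proved 0.04 Å too short, which counts as a hit. On the nitrogen side the corresponding entries are an H8-N8 distance of 1.02 Å at the reactant end of the path and an H8-N8 distance of 1.14 Å at the transition state. The forecast of 1.10 Å for H8-N8 proved 0.04 Å too short, which counts as a hit. The carbonyl group, on the receiving side, carries an H6-C5 distance of 1.31 Å and an H8-O4 distance of 1.39 Å.

What remains is the electronic side of the same structure. Bond orders are Wiberg bond orders in the IAO basis and charges are IAO charges, at B3LYP-D3(BJ)/def2-SVP. Partner A has given up 0.32 e of charge at the transition state, and partner B has taken up 0.32 e of charge at the transition state. Among the bonds that break, the bond order of H8-N8 at the transition state, 0.60, is larger than that of B6-H6, 0.43. Among those that form, the bond order of H6-C5 at the transition state, 0.51, is larger than that of H8-O4, 0.28. Beside these stand a C5-O4 bond order of 1.34 at the transition state and a B6-N8 bond order of 0.94. B6-H6 has covered 55% of the way to its product bond order, and H6-C5 has covered 53% of the way to its product bond order. H8-N8 has covered 33% of the way to its product bond order, and H8-O4 has covered 33% of the way to its product bond order. The four forming and breaking bonds have made 44% of their change in bond order on average, with a synchronicity of 0.84 at the transition state. The blind forecast that the transition state would be central holds: this is a central transition state.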